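Bonds to break and make, by atom label, in `CC[C:5]1=[CH:7][C@@H:8]2CC[C@H:4]1[C:6]2=[O:2]>>CC[C:5]1=[CH:4]CC[CH:8]=[CH:7]1.[C-:6]#[O+:2]`: C8-C6 and C4-C6 break, and no bond forms between atoms that start unbonded. The step drawn here, read from left to right, is a cheletropic loss of carbon monoxide from a cyclic ketone to a diene.

The reactant, `CC[C:5]1=[CH:7][C@@H:8]2CC[C@H:4]1[C:6]2=[O:2]`, is a bicyclic ketone with seven ring carbons. C4 and C8 are the bridgeheads, each bearing one hydrogen, and both are drawn as stereocentres. Three bridges join them: C5 and C7, which share the ring double bond; two unlabelled methylene carbons; and C6 alone, the carbonyl carbon, double-bonded to O2. C6 is bonded to C4, C8 and O2 and to nothing else. C5 bears the ethyl group and is bonded to C4, while C7 bears one hydrogen and is bonded to C8.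

Once C8-C6 and C4-C6 are gone, C6 and O2 stand apart as the separate molecule `[C-:6]#[O+:2]`, drawn with a triple bond between C6 and O2 and with formal charges, minus on C6 and plus on O2. The six-membered ring made of C4, C5, C7, C8 and the two methylene carbons stays closed and becomes the hydrocarbon `CC[C:5]1=[CH:4]CC[CH:8]=[CH:7]1`. In that ring C8-C7 rises to a double bond, C5-C4 rises to a double bond, and C7-C5 drops to a single bond. C4 and C8 now each bear one hydrogen as alkene carbons, with the ethyl group still on C5.

The geometries come from B3LYP-D3(BJ)/def2-SVP; the barriers, electronic energies in the gas phase, count from the reactant at its lowest located minimum. At M06-2X/def2-TZVP this step's barrier is 36.3 kcal/mol, at ωB97M-V/def2-TZVP 38.8 kcal/mol: a move by +2.5 kcal/mol. The class's own record, 378 steps computed alike: a median move of +2.4 kcal/mol, eight of ten from +2.0 kcal/mol to +2.7 kcal/mol: this step lies inside that span. A next step of this class computed alike: its barrier at M06-2X/def2-TZVP plus the class's median, give or take 0.4 kcal/mol, is what to expect at ωB97M-V/def2-TZVP: it held in eight of ten or more of these steps. This step's own sum, 38.7 kcal/mol, misses its barrier at ωB97M-V/def2-TZVP by 0.1 kcal/mol: within the allowance.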